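What sits on the atoms that react? In `COC(=O)C[N+:7](=[CH2:3])[O-:9].c1csc([C:1]#[CH:6])c1>>COC(=O)C[N:7]1[CH2:3][C:1](c2cccs2)=[CH:6][O:9]1`, C3 is a bare methylene end, N7 carries a methylene arm leading to the ester group, O9 bears the formal negative charge, C1 bears the thiophene ring and C6 bears a single hydrogen.

As drawn, from left to right, this step is a 1,3-dipolar cycloaddition of a nitrone to an alkyne.

Which bonds have to change? C3-C1 and O9-C6 form, and C3-N7 drops to a single bond. The product is a five-membered ring with the ester arm on nitrogen and the thiophene ring on carbon.

How hard should this be? The forecaster reasoned that the conjugated thiophene ring and the bare methylene end should keep the barrier down. The ester group was expected to do little to it. The forecaster argued that exchanging a carbon-carbon triple bond and a carbon-nitrogen double bond for two new bonds and a ring double bond should release energy.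

Before any number means anything, one must ask what is counted and from where. Here, unless the sentence names something else, read every energy as electronic energy at ωB97M-V/def2-TZVP on geometries from B3LYP-D3(BJ)/def2-SVP in the gas phase and every barrier as measured from the separated molecules. The calculation gives a 10.4 kcal/mol barrier at ωB97M-V/def2-TZVP//B3LYP-D3(BJ)/def2-SVP in the gas phase, in electronic energy, above the separated molecules. The blind forecast of 15.0 kcal/mol for the barrier in electronic energy above the separated molecules at ωB97M-V/def2-TZVP//B3LYP-D3(BJ)/def2-SVP in the gas phase was 4.6 kcal/mol too high.

Is that the whole answer? The same saddle point carries other numbers. Next comes an 11.8 kcal/mol barrier at ωB97M-V/def2-TZVP//B3LYP-D3(BJ)/def2-SVP in the gas phase, in electronic energy with zero-point energy, above the separated molecules. Then stands an 11.3 kcal/mol barrier at ωB97M-V/def2-TZVP//B3LYP-D3(BJ)/def2-SVP in the gas phase, in enthalpy, above the separated molecules. Free energy brings a 24.8 kcal/mol barrier at ωB97M-V/def2-TZVP//B3LYP-D3(BJ)/def2-SVP in the gas phase, in free energy (harmonic, 1 atm), above the separated molecules. What of the low modes? Their treatment yields a 25.8 kcal/mol barrier at ωB97M-V/def2-TZVP//B3LYP-D3(BJ)/def2-SVP in the gas phase, in free energy (low modes after Grimme, 1 atm), above the separated molecules.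

A standard state is the fixed pressure or concentration at which every species is taken to stand when a free energy is quoted, and for dissolved species it is a fixed molar concentration. The molar state yields a 22.9 kcal/mol barrier at ωB97M-V/def2-TZVP//B3LYP-D3(BJ)/def2-SVP in the gas phase, in free energy (harmonic, 1 M), above the separated molecules. With both changes in place, the saddle point stands at a 23.9 kcal/mol barrier at ωB97M-V/def2-TZVP//B3LYP-D3(BJ)/def2-SVP in the gas phase, in free energy (low modes after Grimme, 1 M), above the separated molecules.

How far does the choice of level move the number? Level after level on the same structures (the saddle point and the minima on both sides, from B3LYP-D3(BJ)/def2-SVP), the barrier in electronic energy above the separated molecules in the gas phase reads 4.6 kcal/mol at B3LYP-D3(BJ)/def2-SVP, 11.4 kcal/mol at M06-2X/def2-TZVP, 10.9 kcal/mol at ωB97X-D/6-311+G(d,p), 12.8 kcal/mol at ωB97X-D/def2-TZVP and 10.4 kcal/mol at ωB97M-V/def2-TZVP. Shift by shift, with B3LYP-D3(BJ)/def2-SVP as the reference, M06-2X/def2-TZVP//B3LYP-D3(BJ)/def2-SVP gives a barrier, counted from the separated molecules, that is 6.8 kcal/mol higher, in electronic energy in the gas phase. Next, with B3LYP-D3(BJ)/def2-SVP as the reference, ωB97X-D/6-311+G(d,p)//B3LYP-D3(BJ)/def2-SVP gives a barrier, counted from the separated molecules, that is 6.3 kcal/mol higher, in electronic energy in the gas phase. Then, with B3LYP-D3(BJ)/def2-SVP as the reference, ωB97X-D/def2-TZVP//B3LYP-D3(BJ)/def2-SVP gives a barrier, counted from the separated molecules, that is 8.2 kcal/mol higher, in electronic energy in the gas phase.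

And the surrounding medium? The barrier, counted from the separated molecules, rises by 5.1 kcal/mol on the way from the gas phase into a conductor-like polarizable continuum model of acetonitrile, at B3LYP-D3(BJ)/def2-SVP, in electronic energy. A second model answers the same question: the barrier, counted from the separated molecules, rises by 4.4 kcal/mol on the way from the gas phase into the SMD (solvation model based on density) continuum model of acetonitrile, at B3LYP-D3(BJ)/def2-SVP, in electronic energy. For toluene, the barrier, counted from the separated molecules, rises by 2.7 kcal/mol on the way from the gas phase into a conductor-like polarizable continuum model of toluene, at B3LYP-D3(BJ)/def2-SVP, in electronic energy. Its second model agrees on the form of the answer: the barrier, counted from the separated molecules, rises by 2.7 kcal/mol on the way from the gas phase into the SMD (solvation model based on density) continuum model of toluene, at B3LYP-D3(BJ)/def2-SVP, in electronic energy.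

Where does the step lead? The geometry's own level gives a -44.5 kcal/mol reaction energy at B3LYP-D3(BJ)/def2-SVP in the gas phase, in electronic energy, between the minima at the two ends of the path. The path shows a -46.7 kcal/mol reaction energy at ωB97M-V/def2-TZVP//B3LYP-D3(BJ)/def2-SVP in the gas phase, in electronic energy, between the minima at the two ends of the path. The two sides show a -53.7 kcal/mol reaction energy at ωB97M-V/def2-TZVP//B3LYP-D3(BJ)/def2-SVP in the gas phase, in electronic energy, between the separate, relaxed molecules of the two sides. The blind forecast of -38.0 kcal/mol for the reaction energy in electronic energy between the separate, relaxed molecules of the two sides at ωB97M-V/def2-TZVP//B3LYP-D3(BJ)/def2-SVP in the gas phase was 15.7 kcal/mol too high.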